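In `c1ccc(C/[CH:4]=[CH:3]\[O:2][CH2:1][CH:7]=[CH2:6])cc1` the oxygen O2 links a vinyl part, C3 and C4, to an allyl part, C1, C7 and C6. C4 carries a benzyl group, so the phenyl ring stands one carbon away from the reacting atoms. The allyl part carries only hydrogen atoms. On the way to `c1ccc(C[C@H:4]([CH2:6][CH:7]=[CH2:1])[CH:3]=[O:2])cc1` the bond C4-C6 forms and O2-C1 breaks. C3-O2 rises to a double bond, and so does C1-C7. C4-C3 drops to a single bond, and so does C7-C6. The reacting atoms form a ring of six atoms at the transition state, and its shape is a boat.

The forecaster reasoned that a boat should cost more than the chair alternative through eclipsing across the ring and a poorer alignment of the orbitals. It reasoned that the phenyl ring could not conjugate with the developing bonds and would act like an alkyl group. The unsubstituted allyl part was expected to offer no extra stabilisation at the breaking end. The forecaster concluded that the barrier should be that of a parent-like chair plus a surcharge for the boat. For the reaction energy, the forecaster argued that the exchange of a carbon-oxygen single bond and a carbon-carbon pi bond for a carbonyl pi bond and a carbon-carbon single bond should release energy.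

How high is the barrier? As a convention, what follows is electronic energy at ωB97M-V/def2-TZVP on geometries from B3LYP-D3(BJ)/def2-SVP in the gas phase wherever nothing else is named, with each barrier counted from the reactant at its lowest located minimum. The calculation finds a 36.6 kcal/mol barrier in electronic energy above the reactant at its lowest located minimum at ωB97M-V/def2-TZVP//B3LYP-D3(BJ)/def2-SVP in the gas phase. Concerning this height, the blind forecast of 36.0 kcal/mol for the barrier in electronic energy above the reactant at its lowest located minimum at ωB97M-V/def2-TZVP//B3LYP-D3(BJ)/def2-SVP in the gas phase lies 0.6 kcal/mol under the calculated value and counts as a hit. A second starting point is the end of the path itself, from which the saddle point stands at a 36.4 kcal/mol barrier in electronic energy above the minimum at the reactant end of the path at ωB97M-V/def2-TZVP//B3LYP-D3(BJ)/def2-SVP in the gas phase.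

The level of theory is the next thing to vary: with the saddle point and the minima on both sides kept as optimised at B3LYP-D3(BJ)/def2-SVP, the barrier in electronic energy above the reactant at its lowest located minimum in the gas phase comes to 30.1 kcal/mol at B3LYP-D3(BJ)/def2-SVP, 31.6 kcal/mol at B3LYP/6-31G(d), 28.4 kcal/mol at B3LYP-D3(BJ)/def2-TZVP, 32.4 kcal/mol at PBE0-D3(BJ)/def2-TZVP and 36.6 kcal/mol at ωB97M-V/def2-TZVP. Against the level of the geometry, going from B3LYP-D3(BJ)/def2-SVP to B3LYP/6-31G(d)//B3LYP-D3(BJ)/def2-SVP, in electronic energy in the gas phase, raises the barrier, counted from the reactant at its lowest located minimum, by 1.5 kcal/mol. With the same functional in another basis, going from B3LYP-D3(BJ)/def2-SVP to B3LYP-D3(BJ)/def2-TZVP//B3LYP-D3(BJ)/def2-SVP, in electronic energy in the gas phase, lowers the barrier, counted from the reactant at its lowest located minimum, by 1.7 kcal/mol. With another functional, going from B3LYP-D3(BJ)/def2-SVP to PBE0-D3(BJ)/def2-TZVP//B3LYP-D3(BJ)/def2-SVP, in electronic energy in the gas phase, raises the barrier, counted from the reactant at its lowest located minimum, by 2.3 kcal/mol.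

Across the whole step the computed balance is a reaction energy in electronic energy between the separate, relaxed molecules of the two sides at ωB97M-V/def2-TZVP//B3LYP-D3(BJ)/def2-SVP in the gas phase that comes to -19.3 kcal/mol. The blind forecast of -18.0 kcal/mol for the reaction energy in electronic energy between the separate, relaxed molecules of the two sides at ωB97M-V/def2-TZVP//B3LYP-D3(BJ)/def2-SVP in the gas phase lies 1.3 kcal/mol over the calculated value and counts as a hit.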